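At first sight of `COC(=O)[N:5]=[N+:6]=[N-:1].C[C:4](CO)=[CH2:7]>>COC(=O)[N:5]1[N:6]=[N:1][CH2:7][C@@:4]1(C)CO` the forecaster pictured the two ends of the azide reaching across to the two alkene carbons.

As drawn, from left to right, this step is a 1,3-dipolar cycloaddition of an azide to an alkene.

Partner A is `COC(=O)[N:5]=[N+:6]=[N-:1]`, which bears N1, N5 and N6, and partner B is `[CH2:7]=[C:4](C)CO`, which bears C4 and C7.

Which atoms meet which? The chain of partner A runs N5, N6, N1, and N5 carries the ester group. N6 bears the formal positive charge and N1, the terminal nitrogen, bears the formal negative charge. In partner B the double bond joins C4 and C7. C4 bears a methyl group and a hydroxymethyl group, and C7 is a methylene end. Two bonds form, N5-C4 and N1-C7, and they close a ring of five atoms: N5, N6, N1, C7 and C4. C4-C7 and N5-N6 each drop to a single bond, and C4 ends as a quaternary centre.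

How high should the climb be? The forecaster reasoned that the ester group on N5 would draw electron density out of the azide. That should lower its frontier orbitals and make it a better partner for a simple alkene than an alkyl azide would be. The forecaster expected the quaternary centre at C4 to nudge the barrier upward.

What should the transition state look like? The forecaster argued that the two groups on C4 would push electron density toward C7. It mistook the inner nitrogen N5 for the electrophilic end, which in an azide is the terminal nitrogen, and reasoned that C4 would then want to bond to N5. Yet bonding to C4 would build the quaternary centre, and the forecaster reasoned that N5-C4 would stay long and loosely developed at the saddle point. The forecaster expected N1-C7 to be the tighter contact at the methylene end. The reaction should release energy and the ring should be only partly assembled there; the forecaster concluded that the transition state would be central.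

How long are the two contacts at the saddle point? At the methylene end the optimised structure has an N1-C7 distance of 2.11 Å at the transition state. The forecast of 2.12 Å for N1-C7 came out 0.01 Å too long, which counts as a hit. The finished ring has an N1-C7 distance of 1.47 Å at the product end of the path.

At the quaternary carbon the calculation finds an N5-C4 distance of 2.32 Å at the transition state. The forecast of 2.50 Å for N5-C4 came out 0.18 Å too long. That same ring has an N5-C4 distance of 1.49 Å at the product end of the path.

How far have the bonds come? The bond orders are of Wiberg's kind, in the IAO basis and the charges are IAO charges, at B3LYP-D3(BJ)/def2-SVP. The two new contacts show an N1-C7 bond order of 0.38 at the transition state and an N5-C4 bond order of 0.21. The old bonds of the two partners stand at an N5-N6 bond order of 1.32, a C4-C7 bond order of 1.52 and an N6-N1 bond order of 2.14. N1-C7 has covered 38% of the way to its product bond order, and N5-C4 has covered 23% of the way to its product bond order. On average the two forming bonds stand at 30% of their change in bond order. The computed structure has a synchronicity of 0.75 at the transition state. At the transition state, N5-C4 is less advanced than N1-C7. The blind forecast that the transition state would be central does not hold: the transition state is early.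

What do the four bonding atoms carry? N5 has -0.29 e on N5 at the reactant end of the path and -0.27 e on N5 at the transition state. N1 has -0.10 e on N1 at the reactant end of the path and -0.10 e on N1 at the transition state. C4 has 0.03 e on C4 at the reactant end of the path and 0.09 e on C4 at the transition state. C7 has -0.34 e on C7 at the reactant end of the path and -0.30 e on C7 at the transition state.

The energies start here. The setting, unless another is named: electronic energy, ωB97M-V/def2-TZVP//B3LYP-D3(BJ)/def2-SVP, the gas phase, with a barrier measured from the separated molecules.

Which frontier pairing stands closer? Partner B offers the HOMO of partner B at -7.0 eV at B3LYP-D3(BJ)/def2-SVP. Partner A offers the LUMO of partner A at -1.5 eV at B3LYP-D3(BJ)/def2-SVP. The gap from the HOMO of partner B to the LUMO of partner A at B3LYP-D3(BJ)/def2-SVP, 5.5 eV, is smaller than the gap from the HOMO of partner A to the LUMO of partner B at B3LYP-D3(BJ)/def2-SVP, 8.3 eV.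

What does it cost to bend the partners into their shapes at the saddle point? The electronic distortion energy of partner A at B3LYP-D3(BJ)/def2-SVP in the gas phase, 24.7 kcal/mol, is larger than that of partner B, 8.0 kcal/mol. Set against this is an electronic interaction energy of -26.8 kcal/mol between the two distorted partners at the transition state at B3LYP-D3(BJ)/def2-SVP in the gas phase.

What separates the two ends of the step? The path runs in one stage, and between its ends lies a -35.7 kcal/mol reaction energy at ωB97M-V/def2-TZVP//B3LYP-D3(BJ)/def2-SVP in the gas phase, in electronic energy, between the separate, relaxed molecules of the two sides.

How high is the saddle point? The climb appears in two figures. The first is a 5.8 kcal/mol barrier at B3LYP-D3(BJ)/def2-SVP in the gas phase, in electronic energy, above the separated molecules. The second is a 15.2 kcal/mol barrier at ωB97M-V/def2-TZVP//B3LYP-D3(BJ)/def2-SVP in the gas phase, in electronic energy, above the separated molecules. The blind forecast of 22.0 kcal/mol for the barrier in electronic energy above the separated molecules at ωB97M-V/def2-TZVP//B3LYP-D3(BJ)/def2-SVP in the gas phase came out 6.8 kcal/mol too high.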